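`Br[C:6]#[N+:3][O-:4].Cc1cccc(/[CH:7]=[N:8]/C)c1`

The ring of atoms in which the bonds change, noted for my own later use: C6, N3, O4, C7 and N8, five atoms at the saddle point of `Br[C:6]#[N+:3][O-:4].Cc1cccc(/[CH:7]=[N:8]/C)c1>>Cc1cccc([C@@H:7]2[O:4][N:3]=[C:6](Br)[N:8]2C)c1`. The step drawn here, read from left to right, is a 1,3-dipolar cycloaddition of a nitrile oxide to an imine.

The nitrile oxide is `Br[C:6]#[N+:3][O-:4]`. Bromine sits on C6, a triple bond links C6 to N3, and O4 stands on N3. N3 carries the formal positive charge and O4 the formal negative charge. This chain of C6, N3 and O4 supplies three of the reacting atoms.

The imine is `Cc1cccc(/[CH:7]=[N:8]/C)c1`, and it supplies the other two, C7 and N8, joined by a double bond. C7 bears one hydrogen and a benzene ring, and that ring has a methyl group meta to C7. N8 bears a methyl group.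

Two bonds form, each joining one end of the chain to one atom of the imine. C6-N8 is a new bond from the nitrile oxide carbon to the imine nitrogen. O4-C7 is a new bond from the oxygen to the imine carbon. C6-N3 drops to a double bond. N8-C7 drops to a single bond. No bond breaks, so every atom of both molecules ends up in one product.

That product is `Cc1cccc([C@@H:7]2[O:4][N:3]=[C:6](Br)[N:8]2C)c1`, a neutral molecule with a new five-membered ring running through O4, N3, C6, N8 and C7. The formal charges on N3 and O4 are gone. C6 now bears bromine, a double bond to N3 and the new bond to N8. N8 bears its methyl group between C6 and C7. C7 bears hydrogen, the benzene ring, O4 and N8, and it is drawn as a stereocentre of one configuration.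

B3LYP-D3(BJ)/def2-SVP for energies, geometries and harmonic frequencies alike, ideal gases at 298.15 K and 1 atm each; in this class two molecules meet at the saddle point, and barriers count from the separated molecules. The Gibbs free energy of activation is the electronic barrier plus the changes in zero-point energy and thermal enthalpy, plus the entropy term, which is minus the temperature times the change in entropy. This reaction's barrier: 3.6 kcal/mol in electronic energy, 15.3 kcal/mol in free energy; the correction is +11.7 kcal/mol. Two molecules become one unit at the saddle point, so free motion turns into vibration: the entropy term alone comes to +11.8 kcal/mol. Over 57 counted reactions of the class: a median of +13.4 kcal/mol, +11.7 kcal/mol to +14.5 kcal/mol for four in five; here it lies at the lower end of that range. Among these reactions a correction of +13.4 kcal/mol brought the electronic barrier to the one in free energy, within a margin of 1.7 kcal/mol, in at least four cases in five. This reaction's own sum, 17.0 kcal/mol, misses the computed 15.3 kcal/mol by 1.7 kcal/mol: inside the margin.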